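Notes to self on one saddle point and the several numbers that all get called its barrier.

Start with the drawing: `COC(=O)c1cccc([C:9]#[N+:6][S-:8])c1.Cl[C:2]#[CH:3]>>COC(=O)c1cccc(-[c:9]2[n:6][s:8][c:2](Cl)[cH:3]2)c1`. In the left-hand molecule, C9 sits on a benzene ring that also carries a methyl ester group, meta to C9. C9 is bonded to N6, and N6 to the terminal S8; N6 has the formal positive charge and S8 the formal negative one. In the alkyne, C2 bears the chlorine and C3 bears the hydrogen. The product on the right has a five-membered ring made of nitrogen, sulfur and three carbons, with the chlorine on the carbon next to sulfur. Two bonds form, C9-C3 and S8-C2.

The step drawn here, read from left to right, is a 1,3-dipolar cycloaddition of a nitrile sulfide to an alkyne.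

How high is the barrier of this step? Which kind of energy is meant, and from which zero is it counted? How far does the number move when the kind of energy or the zero is swapped?

For these notes, energies are given in electronic energy at ωB97M-V/def2-TZVP//B3LYP-D3(BJ)/def2-SVP in the gas phase, unless something else is named, and a barrier is counted from the separated molecules. The bare number for this saddle point is a 12.1 kcal/mol barrier in electronic energy above the separated molecules at ωB97M-V/def2-TZVP//B3LYP-D3(BJ)/def2-SVP in the gas phase. The next rung of the ladder holds a 12.3 kcal/mol barrier in electronic energy with zero-point energy above the separated molecules at ωB97M-V/def2-TZVP//B3LYP-D3(BJ)/def2-SVP in the gas phase.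

The enthalpy of activation is the enthalpy difference between the saddle point and the starting point, with vibrational zero-point and thermal energy included. Here the calculation arrives at a 12.1 kcal/mol barrier in enthalpy above the separated molecules at ωB97M-V/def2-TZVP//B3LYP-D3(BJ)/def2-SVP in the gas phase. The following rung carries a 22.8 kcal/mol barrier in free energy (harmonic, 1 atm) above the separated molecules at ωB97M-V/def2-TZVP//B3LYP-D3(BJ)/def2-SVP in the gas phase. With the low modes treated after Grimme, the figure is a 23.7 kcal/mol barrier in free energy (low modes after Grimme, 1 atm) above the separated molecules at ωB97M-V/def2-TZVP//B3LYP-D3(BJ)/def2-SVP in the gas phase. The standard state is the last thing to swap. In the first of those two treatments that leaves a 20.9 kcal/mol barrier in free energy (harmonic, 1 M) above the separated molecules at ωB97M-V/def2-TZVP//B3LYP-D3(BJ)/def2-SVP in the gas phase, and in the second a 21.8 kcal/mol barrier in free energy (low modes after Grimme, 1 M) above the separated molecules at ωB97M-V/def2-TZVP//B3LYP-D3(BJ)/def2-SVP in the gas phase.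

Up to here, every count has begun at the separated molecules. The two partners also form a complex at the reactant end of the path, a minimum of its own. That minimum is the second zero, and it carries a 16.3 kcal/mol barrier in electronic energy above the complex of the two partners at ωB97M-V/def2-TZVP//B3LYP-D3(BJ)/def2-SVP in the gas phase. The same saddle point and the same zero also give an 18.6 kcal/mol barrier in free energy (harmonic, 1 M) above the complex of the two partners at ωB97M-V/def2-TZVP//B3LYP-D3(BJ)/def2-SVP in the gas phase.

How far apart do the two zeros lie? Counted from the complex of the two partners the barrier in electronic energy at B3LYP-D3(BJ)/def2-SVP in the gas phase is 5.9 kcal/mol higher than counted from the separated molecules. One caution: in a basis of this size each partner borrows the other's basis functions once the two are close, which lowers the complex and the transition state by a few kcal/mol against the separated molecules (basis-set superposition).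

Where does the step lead? The step has a -87.2 kcal/mol reaction energy in electronic energy between the minima at the two ends of the path at ωB97M-V/def2-TZVP//B3LYP-D3(BJ)/def2-SVP in the gas phase. The path also shows a -79.0 kcal/mol reaction energy in electronic energy between the minima at the two ends of the path at B3LYP-D3(BJ)/def2-SVP in the gas phase.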